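Reading the drawing: `C[C:3]#[N+:4][CH-:1]/[C:7](C)=[C:6](/c1ccccc1F)[CH3:8]>>C/[CH:3]=[N:4]/[CH:1]=[C:7](/C)[C:6](c1ccccc1F)=[CH2:8]`. C3 is the nitrile carbon, carrying a methyl group and triply bonded to the cationic N4. N4 is joined to C1, a CH with the formal negative charge. C1 is bonded to C7, which bears a methyl group and is double-bonded to C6. C6 holds the methyl carbon C8 and a phenyl ring with a fluorine ortho to the attachment point.

The step drawn here, read from left to right, is a [1,6] shift of hydrogen from a methyl group, cis to the dipole on the far carbon of the vinyl group, to the nitrile carbon of a C-vinyl nitrile ylide, giving a 2-azatriene.

Bookkeeping: H8-C8 breaks and H8-C3 forms. In the drawing, C8-C6 rises to a double bond, C7-C1 rises to a double bond, C6-C7 drops to a single bond, and C3-N4 drops from a triple to a double bond. Open questions: how stretched are the two partial bonds to H8 at the saddle point, how far has each come, and where does the saddle point lie between the two ends?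

Lengths: the optimised structure has H8-C3 at 1.44 Å and H8-C8 at 1.29 Å at the transition state. For reference, the path ends have H8-C8 at 1.11 Å at the reactant end of the path and H8-C3 at 1.11 Å at the product end of the path.

Now progress. Charges are IAO charges and bond orders are Wiberg bond orders in the IAO basis, at B3LYP-D3(BJ)/def2-SVP. H8-C8 stands at 42% of its change in bond order at the transition state, and H8-C3 stands at 40% of its change in bond order. H8-C8 and H8-C3 are about equally far along at the transition state. The transition state is central, and the calculation assigns a synchronicity of 0.98 at the transition state.

What about the carbon chain at that point? It shows C8-C6 with a bond order of 1.23 at the transition state, C7-C1 with a bond order of 1.31 and C6-C7 with a bond order of 1.45. Along the path the bonds change in one stage.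

What charge does the travelling hydrogen carry? There is 0.13 e on H8 at the reactant end of the path, against 0.12 e on H8 at the transition state.

How high is the climb? Unless something else is named, an energy here is an electronic energy at ωB97X-D/def2-TZVP on geometries from B3LYP-D3(BJ)/def2-SVP in the gas phase and a barrier is counted from the reactant at its lowest located minimum. The calculation gives a barrier that comes to 13.8 kcal/mol above the reactant at its lowest located minimum, in electronic energy at ωB97X-D/def2-TZVP//B3LYP-D3(BJ)/def2-SVP in the gas phase.

Where does the step end? Next comes a reaction energy of -23.6 kcal/mol between the reactant and the product, each at its lowest located minimum, in electronic energy at ωB97X-D/def2-TZVP//B3LYP-D3(BJ)/def2-SVP in the gas phase.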